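Let us start with what is drawn on the board. On one side stands `[N-:8]=[N+:2]=[CH:5]c1ccccc1`, with a phenyl group on the diazo carbon C5 and the nitrogens N2 and N8 running off it. On the other side stands a terminal alkyne, `[CH:3]#[C:1]COC(=O)OC` in the methoxycarbonyloxy member and `[CH:3]#[C:1]COCC` in the ethoxy member. Its end carbon C3 bears hydrogen, and its inner carbon C1 bears a methylene. We write the methoxycarbonyloxy case out with labels: `c1ccc([CH:5]=[N+:2]=[N-:8])cc1.COC(=O)OC[C:1]#[CH:3]>>COC(=O)OC[C:1]1=[CH:3][C@@H:5](c2ccccc2)[N:2]=[N:8]1`. C5-C3 forms and N8-C1 forms, so a ring of five atoms closes.

Now the one change. The methylene on C1 carries an oxygen in both members, and that oxygen bears a methoxycarbonyl group in one and an ethyl group in the other. The change sits further off, on no reacting atom and on no neighbour of one.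

The forecaster reasoned that the group could act only through induction and weak contacts through space. The forecaster thought the diazo partner would be a nucleophilic dipole that would speed up with a more electron-poor alkyne. The forecaster argued that a carbonate oxygen would withdraw more than an ether oxygen and would lower the empty orbital of the triple bond slightly. It also expected the carbonyl oxygen to offer a small electrostatic contact at the transition state. Both effects should be weak across two saturated atoms. The forecaster concluded that the methoxycarbonyloxy member would have the lower barrier, and it judged how wide the gap would be.

Unless something else is named, an energy here is an electronic energy at ωB97M-V/def2-TZVP on geometries from B3LYP-D3(BJ)/def2-SVP in the gas phase and a barrier is counted from the separated molecules. On the direction, the blind forecast that the methoxycarbonyloxy member would have the lower barrier holds: the barrier in electronic energy above the separated molecules at ωB97M-V/def2-TZVP//B3LYP-D3(BJ)/def2-SVP in the gas phase for the ethoxy member, 15.6 kcal/mol, is higher than that for the methoxycarbonyloxy member, 13.4 kcal/mol. The blind forecast of 1.0 kcal/mol for the gap by which the methoxycarbonyloxy member would lie below the other, both barriers taken in electronic energy above the separated molecules at ωB97M-V/def2-TZVP//B3LYP-D3(BJ)/def2-SVP in the gas phase, came out 1.2 kcal/mol too small, which counts as a hit. In the calculation, the barrier in electronic energy above the separated molecules at ωB97M-V/def2-TZVP//B3LYP-D3(BJ)/def2-SVP in the gas phase of the ethoxy member lies 2.2 kcal/mol above that of the methoxycarbonyloxy member.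

Now we look at the ring of five reacting atoms at each transition state, with the two forming bonds C5-C3 and N8-C1 in view. Charges are IAO charges and bond orders are Wiberg bond orders in the IAO basis, at B3LYP-D3(BJ)/def2-SVP. Along the path, the transition state is early in both members. The two members are about the same in the mean share of their change in bond order that the two forming bonds have made, the charge on C5, the charge on N8, the charge on C3, the charge on C1 and the synchronicity, all at the transition state.

Where does the step end? We arrive at `COC(=O)OCC1=C[C@@H](c2ccccc2)N=N1` and `CCOCC1=C[C@H](c2ccccc2)N=N1`, and for these two rings the reaction energy in electronic energy between the separate, relaxed molecules of the two sides at ωB97M-V/def2-TZVP//B3LYP-D3(BJ)/def2-SVP in the gas phase for the ethoxy member, -53.1 kcal/mol, is higher than that for the methoxycarbonyloxy member, -55.8 kcal/mol. We close on the two barriers once more, where the barrier in electronic energy above the separated molecules at B3LYP-D3(BJ)/def2-SVP in the gas phase for the methoxycarbonyloxy member, 10.2 kcal/mol, is lower than that for the ethoxy member, 12.2 kcal/mol.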